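The part that moves in both drawings is the secondary amide link, where a carbonyl carbon is bonded to a nitrogen that also carries a hydrogen and an aromatic ring carbon. The step, each time, is a turn about the bond from carbon to nitrogen in an N-aryl amide. In `c1(F)c(F)c(c(S(=O)(=O)Nc2ccc(OC)[c:5](c2)[NH:2][C:4](=[O:1])CNC(C)=O)c(c1F)F)F`, case A, that nitrogen is N2: it holds H2, the carbonyl carbon C4 and the ring carbon C5 of a benzene ring, and O1 is the carbonyl oxygen on C4. OrbMol v2 (a neural network potential) yielded energies and coordinates. In `c12[c:6](cc(cn1c(C)nn2)-c1c(OC)ccc(C)c1)[NH:8][C:9]([CH3:11])=[O:10]`, case B, the same arrangement appears at N8, which holds H8, the carbonyl carbon C9 and the ring carbon C6, with O10 on C9. The axes C4-N2 and C9-N8 are alike in this set of neighbours. What differs at the moving part lies on either side of the axis. On the carbonyl side, C4 carries a methylene group bearing an acetylamino group, whereas C9 carries the methyl group C11. On the ring side, a ring carbon next to C5 bears a methoxy group, whereas C6 sits beside a ring-fusion carbon of a fused bicyclic system with nitrogen atoms in both rings. The molecules differ in more than the groups next to the axis. Away from the amide, the benzene ring of case A carries a sulfonamide nitrogen leading to a fully fluorinated phenyl ring, and the fused system of case B carries a phenyl ring with methoxy and methyl groups. Energies are gas-phase electronic energy, counted from the starting form. The two turns pass over a saddle point 12.0 kcal/mol above the start for case A and a 17.6 kcal/mol barrier for case B. Each barrier comes from one starting conformer only. The first path runs as follows. C5 and H2 of case A trade places: C5 is on the side of O1 in the form it leaves, H2 in the form it reaches. C4-N2 of case A moves from 1.36 Å through 1.44 Å at the saddle to 1.36 Å. A turn about C5-N2 of case A comes with the motion. Counted from the start, the final form of case A is 2.2 kcal/mol higher. The second path has the same outline, with the carbonyl oxygen O10 as the reference. C6 and H8 of case B trade places: C6 is on the side of O10 in the form it leaves, H8 in the form it reaches. The torsion O10-C9-N8-H8 of case B moves from about 180° through 59° at the transition state to about 10°. At the saddle point the torsion O10-C9-N8-C6 of case B comes to -67°; it is about 0° in the form it leaves and about 175° in the form it reaches. At the transition state both groups on N8 of case B lean toward O10, one on each face of the carbonyl plane. C9-N8 of case B moves from 1.37 Å through 1.47 Å at the saddle point to 1.38 Å. The angle sum at N8 of case B is 360° in the form it leaves, about 335° at the transition state and 359° in the form it reaches. C9-O10 of case B reads 1.20 Å in the transition state, against 1.21 Å in the form it leaves and 1.21 Å in the form it reaches. C9-C11 of case B reads 1.49 Å at the transition state, against 1.51 Å in the form it leaves and 1.50 Å in the form it reaches. A turn about C6-N8 of case B comes with the motion. The second minimum of case B sits 7.1 kcal/mol above the first. The same saddle also gives a barrier of 10.5 kcal/mol for the way back of case B. The potential was fitted to ωB97M-V/def2-TZVPD. Both paths start and end with the same drawn bonds, with no bond formed or broken. One way over the top was computed in each molecule, and more may exist. Which of the two barriers is the higher? The barrier of case B is 5.6 kcal/mol higher than that of case A.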